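Start with what the drawing shows. In `CO[C:9](=[CH2:6])[O:8][CH2:4]/[CH:3]=[CH:7]/C1OCCO1` the carbon C9 bears a methoxy group, the terminal methylene C6 and the oxygen O8. O8 is tied to the methylene C4, which leads through C3 to C7, and C7 carries a five-membered ring with two oxygen atoms. The product is `CO[C:9]([CH2:6][C@@H:7](C1OCCO1)[CH:3]=[CH2:4])=[O:8]`. To get there, C6-C7 forms and O8-C4 breaks. C9-O8 rises to a double bond, as does C4-C3, while C6-C9 drops to a single bond and so does C3-C7. At the saddle point the reacting atoms form a ring of six atoms, of boat shape.

How high is the barrier? Before any figure, what has to be known is which energy, which zero, which level and which medium are meant. The convention is this: unless something else is named, an energy here is an electronic energy at ωB97M-V/def2-TZVP on geometries from B3LYP-D3(BJ)/def2-SVP in the gas phase, and a barrier is counted from the reactant at its lowest located minimum. On those terms the calculation finds a barrier in electronic energy above the reactant at its lowest located minimum at ωB97M-V/def2-TZVP//B3LYP-D3(BJ)/def2-SVP in the gas phase that comes to 26.5 kcal/mol.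

What does the vibrational ground state do to that figure? The next quantity is a barrier in electronic energy with zero-point energy above the reactant at its lowest located minimum at ωB97M-V/def2-TZVP//B3LYP-D3(BJ)/def2-SVP in the gas phase that comes to 25.0 kcal/mol. The enthalpy of activation is the difference in enthalpy between the saddle point and the reactant, that is, the electronic energy with zero-point and thermal terms added on both sides. For this step it appears as a barrier in enthalpy above the reactant at its lowest located minimum at ωB97M-V/def2-TZVP//B3LYP-D3(BJ)/def2-SVP in the gas phase that comes to 24.8 kcal/mol. And the free energy? The computed value is a barrier in free energy (harmonic, 1 atm) above the reactant at its lowest located minimum at ωB97M-V/def2-TZVP//B3LYP-D3(BJ)/def2-SVP in the gas phase that comes to 26.7 kcal/mol. How are the low modes handled? With the other treatment one obtains a barrier in free energy (low modes after Grimme, 1 atm) above the reactant at its lowest located minimum at ωB97M-V/def2-TZVP//B3LYP-D3(BJ)/def2-SVP in the gas phase that comes to 25.7 kcal/mol. Does the standard state matter here? Its counterpart is a barrier in free energy (low modes after Grimme, 1 M) above the reactant at its lowest located minimum at ωB97M-V/def2-TZVP//B3LYP-D3(BJ)/def2-SVP in the gas phase that comes to 25.7 kcal/mol.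

What do other levels say on the same geometries? Side by side, the barrier in electronic energy above the reactant at its lowest located minimum in the gas phase, always with the saddle point and the minima on both sides as optimised at B3LYP-D3(BJ)/def2-SVP, comes to 19.8 kcal/mol at B3LYP-D3(BJ)/def2-SVP, 18.6 kcal/mol at B3LYP-D3(BJ)/6-31G(d), 26.8 kcal/mol at M06-2X/6-311+G(d,p), 23.2 kcal/mol at PBE0-D3(BJ)/def2-TZVP and 26.5 kcal/mol at ωB97M-V/def2-TZVP. Against the level of the geometry itself, in electronic energy in the gas phase, the change from B3LYP-D3(BJ)/def2-SVP to B3LYP-D3(BJ)/6-31G(d)//B3LYP-D3(BJ)/def2-SVP lowers the barrier, counted from the reactant at its lowest located minimum, by 1.2 kcal/mol. Next, in electronic energy in the gas phase, the change from B3LYP-D3(BJ)/def2-SVP to PBE0-D3(BJ)/def2-TZVP//B3LYP-D3(BJ)/def2-SVP raises the barrier, counted from the reactant at its lowest located minimum, by 3.4 kcal/mol. Then, in electronic energy in the gas phase, the change from B3LYP-D3(BJ)/def2-SVP to M06-2X/6-311+G(d,p)//B3LYP-D3(BJ)/def2-SVP raises the barrier, counted from the reactant at its lowest located minimum, by 7.0 kcal/mol.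

What remains is the medium. For the one solvent, going from the gas phase to a conductor-like polarizable continuum model of toluene at B3LYP-D3(BJ)/def2-SVP, in electronic energy, moves the barrier, counted from the reactant at its lowest located minimum, by 0.1 kcal/mol, which counts as about the same, and going from the gas phase to the SMD (solvation model based on density) continuum model of toluene at B3LYP-D3(BJ)/def2-SVP, in electronic energy, moves the barrier, counted from the reactant at its lowest located minimum, by 0.6 kcal/mol, which counts as about the same. For the other, going from the gas phase to a conductor-like polarizable continuum model of acetonitrile at B3LYP-D3(BJ)/def2-SVP, in electronic energy, moves the barrier, counted from the reactant at its lowest located minimum, by 0.2 kcal/mol, which counts as about the same, and going from the gas phase to the SMD (solvation model based on density) continuum model of acetonitrile at B3LYP-D3(BJ)/def2-SVP, in electronic energy, moves the barrier, counted from the reactant at its lowest located minimum, by 0.9 kcal/mol, which counts as about the same.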